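Two bonds have to be made in `COC(=O)[N-:3][N+:2](C)=[CH2:5].c1coc(C[C:6]#[CH:1])n1>>COC(=O)[N:3]1[N:2](C)[CH2:5][CH:1]=[C:6]1Cc1ncco1`: C5-C1 forms and N3-C6 forms. Nothing is drawn as broken outright. C5-N2 drops to a single bond, and C1-C6 goes from a triple bond to a double bond. The product `COC(=O)N1C(Cc2ncco2)=CCN1C` has a five-membered ring.

Where do the two reactions differ? Both share the molecule `C=[N+](C)[N-]C(=O)OC`. In both alkynes C6 carries a methylene group, and the one change hangs on that methylene: an oxazol-2-yl group in `[CH:1]#[C:6]Cc1ncco1`, a methoxymethyl group in `[CH:1]#[C:6]CCOC`. That puts the varied group one carbon away from C6, an atom that gains a bond. What does a change at that distance do to the barrier? And what does it do at the transition state, bond by bond?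

You need a convention for the energies: the level is ωB97M-V/def2-TZVP//B3LYP-D3(BJ)/def2-SVP in the gas phase, the energies are given in electronic energy and a barrier is counted from the separated molecules, unless something else is named. In the calculation, from the methoxymethyl member to the oxazol-2-yl member the barrier in electronic energy above the separated molecules at ωB97M-V/def2-TZVP//B3LYP-D3(BJ)/def2-SVP in the gas phase goes down by 3.7 kcal/mol, from 7.9 kcal/mol to 4.2 kcal/mol.

Now you look at each transition state. Bond orders are Wiberg bond orders in the IAO basis and charges are IAO charges, at B3LYP-D3(BJ)/def2-SVP. The transition state is early in both members. Which bond do you ask about now? Take N3-C6, the new bond at C6. N3-C6 at the transition state of the methoxymethyl member, 2.41 Å, is longer than that bond at the transition state of the oxazol-2-yl member, 2.34 Å. What of C5-C1, and of the charges on the reacting atoms? The two members are about the same in the C5-C1 distance, the charge on C5, the charge on N3 and the charge on C6, all at the transition state. Look next at C1, the alkyne carbon that carries a hydrogen. The charge on C1 at the transition state of the methoxymethyl member, -0.29 e, is more negative than that at the transition state of the oxazol-2-yl member, -0.26 e.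

Where does each step end? The reaction energy in electronic energy between the separate, relaxed molecules of the two sides at ωB97M-V/def2-TZVP//B3LYP-D3(BJ)/def2-SVP in the gas phase for the oxazol-2-yl member, -70.3 kcal/mol, is lower than that for the methoxymethyl member, -66.8 kcal/mol. A second pair of barriers belongs here: the barrier in electronic energy above the separated molecules at B3LYP-D3(BJ)/def2-SVP in the gas phase for the oxazol-2-yl member, -2.4 kcal/mol, is lower than that for the methoxymethyl member, 2.1 kcal/mol.

Does the barrier go along with the N3-C6 distance here?

In this pair the lower barrier in electronic energy above the separated molecules at ωB97M-V/def2-TZVP//B3LYP-D3(BJ)/def2-SVP in the gas phase goes with the shorter N3-C6 distance at the transition state.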